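Note to self, this step again: `CC(C)(OC(F)(F)F)[C:5]#[CH:9].C[S:6][OH:7]>>CC(C)(OC(F)(F)F)[C:5](=[CH2:9])[S@@:6](C)=[O:7]`. On the alkyne, C9 at the open end carries only its hydrogen, while C5 carries a carbon that bears two methyl groups and a trifluoromethoxy group. On the other partner, S6 carries a methyl group and O7, and O7 holds H7. In the product, C5 is attached to S6, C9 is a methylene end, and the sulfur bears its methyl group and a double-bonded oxygen.

As drawn, from left to right, this step is a syn addition of a sulfenic acid to an alkyne over five centres, giving the vinyl sulfoxide.

Reading the drawing, two bonds form, C9-H7 and C5-S6, and one breaks, O7-H7. So H7 ends up on the open end of the alkyne, and the sulfur ends up on the carbon that holds the substituted carbon. The link between C5 and C9 is drawn triple on the left and double on the right.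

The saddle point and the minima on both sides were optimised at B3LYP-D3(BJ)/def2-SVP, and the other levels here are single points on those geometries. So the open questions for later me are these. How high does the saddle point stand over the separated partners? What happens to that count when it starts from the complex of the two partners? How far does the barrier differ from level to level on these structures, and what about the reaction energy?

Here the level is B3LYP-D3(BJ)/def2-SVP in the gas phase, energies are told in electronic energy and a barrier is measured from the separated molecules, save where something else is named. The step comes out with a barrier of 1.9 kcal/mol in electronic energy above the separated molecules at B3LYP-D3(BJ)/def2-SVP in the gas phase. The two partners also form a complex, which gives a second place to count from. Starting there, the calculation finds a barrier of 11.4 kcal/mol in electronic energy above the complex of the two partners at B3LYP-D3(BJ)/def2-SVP in the gas phase. Counted from the complex of the two partners the barrier in electronic energy at B3LYP-D3(BJ)/def2-SVP in the gas phase is 9.5 kcal/mol higher than counted from the separated molecules. The depth of the complex is no sharp number here: in a double-zeta basis close partners borrow each other's basis functions, and that lowers both the complex and the transition state by a few kcal/mol against the separated molecules.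

Now the single points, one level after another, with the separated molecules as the zero again. The first single point on these structures gives the step a barrier of 10.4 kcal/mol in electronic energy above the separated molecules at M06-2X/6-311+G(d,p)//B3LYP-D3(BJ)/def2-SVP in the gas phase. The second gives it a barrier of 7.2 kcal/mol in electronic energy above the separated molecules at ωB97X-D/def2-SVP//B3LYP-D3(BJ)/def2-SVP in the gas phase.

Now the other end of the step, the product side. On the geometry's own level the step has a reaction energy of -29.4 kcal/mol in electronic energy between the separate, relaxed molecules of the two sides at B3LYP-D3(BJ)/def2-SVP in the gas phase. Next comes a reaction energy of -23.0 kcal/mol in electronic energy between the separate, relaxed molecules of the two sides at M06-2X/6-311+G(d,p)//B3LYP-D3(BJ)/def2-SVP in the gas phase. The third entry is a reaction energy of -27.9 kcal/mol in electronic energy between the separate, relaxed molecules of the two sides at ωB97X-D/def2-SVP//B3LYP-D3(BJ)/def2-SVP in the gas phase.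

Back to the barrier, to write down the gap from the geometry's own level, in the same order as before. Going from B3LYP-D3(BJ)/def2-SVP to M06-2X/6-311+G(d,p)//B3LYP-D3(BJ)/def2-SVP, in electronic energy in the gas phase, raises the barrier, counted from the separated molecules, by 8.5 kcal/mol. For the second single point, going from B3LYP-D3(BJ)/def2-SVP to ωB97X-D/def2-SVP//B3LYP-D3(BJ)/def2-SVP, in electronic energy in the gas phase, raises the barrier, counted from the separated molecules, by 5.3 kcal/mol. Outside that comparison, ωB97M-V/def2-TZVP, which benchmarks usually find more accurate, gives this step a barrier of 8.7 kcal/mol above the separated molecules and a reaction energy of -32.4 kcal/mol on the same geometries.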